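Student: In `CC[C:6](C)([C:1]#[CH:4])[CH:2]=O>>CC[C:6](C)=[C:1]=[CH:4][CH:2]=O`, which bonds have to change, and how high is the climb?

Let us read the drawn structures before anything else. The reactant `CC[C:6](C)([C:1]#[CH:4])[CH:2]=O` has a quaternary carbon, C6, that bears four carbon groups: an ethyl group, a methyl group, the ethynyl group through C1, and the formyl group through C2. C1 is triply bonded to C4, which carries a hydrogen. In the product `CC[C:6](C)=[C:1]=[CH:4][CH:2]=O` the formyl carbon C2 sits on C4, and C6, C1 and C4 make up an allene. Between the two pictures, then, C6-C2 breaks and C2-C4 forms. C6-C1 rises to a double bond, and C4-C1 drops to a double bond. The four atoms C6, C1, C4 and C2 form a ring of four at the saddle point. The ethyl and methyl groups stay on C6 on both sides.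

What would one guess from the structures alone? The forecaster reasoned that the trigonal formyl carbon could hold on to both the carbon it leaves and the carbon it approaches. It pictured C2 as a bridge in a four-centre arrangement. Both partial bonds were expected to be long and close to each other in length, with the breaking bond expected to be the longer of the two. The forecaster thought that the breaking bond would have given up more of its bond order than the forming bond would have gained. The forecaster also argued that a carbon group partly bonded to two centres at once should be costly, and it reasoned that the reorganisation of the alkyne into an allene would add to the cost.

Now the saddle point itself. For the two partial bonds the calculation gives this comparison: C2-C4 at the transition state, 1.99 Å, is shorter than C6-C2, 2.05 Å. For the forming bond, the blind forecast of 2.10 Å for C2-C4 at the transition state came out 0.11 Å too long, which counts as a hit. For the breaking bond, the forecast of 2.15 Å for C6-C2 came out 0.10 Å too long, which counts as a hit.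

How far has each bond come? A word on the yardstick is needed here: the bond orders are of Wiberg's kind, in the IAO basis and the charges are IAO charges, at B3LYP-D3(BJ)/def2-SVP on the data set's geometries. The calculation gives a bond order of 0.42 for C2-C4 at the transition state and a bond order of 0.40 for C6-C2. The two bonds of the carbon chain show a bond order of 1.28 for C6-C1 and a bond order of 2.23 for C4-C1. On the share of its change that each has made: C2-C4 has made 38% of its change in bond order, and C6-C2 has made 59% of its change in bond order. The blind forecast that C6-C2 would be further along than C2-C4 at the transition state has the numbers leaning in its favour: they put C6-C2 ahead, though not by enough on every measure for a firm call. As for where the saddle point stands between the two sides, on average the two forming and breaking bonds stand at 49% of their change in bond order at the transition state, and the transition state is central.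

Only now do we need energies, and with them a convention: the level is B3LYP-D3/TZVP in the gas phase and the energies are given in electronic energy, unless something else is named; a barrier is counted from the reactant as the data set optimised it on its own. The energies are the RGD1 data set's own, at B3LYP-D3/TZVP; the set assigned the saddle point to this reaction with a trained classifier and reports no path followed from it at a DFT level; bond orders and charges are ours, at B3LYP-D3(BJ)/def2-SVP on the data set's geometries. For the climb the calculation gives a barrier of 51.8 kcal/mol in electronic energy at B3LYP-D3/TZVP in the gas phase (above the reactant as the data set optimised it on its own). Held against that number, the blind forecast of 42.0 kcal/mol for the barrier in electronic energy at B3LYP-D3/TZVP in the gas phase (above the reactant as the data set optimised it on its own) came out 9.8 kcal/mol too low. Setting the two sides next to each other, the calculation gives a reaction energy of -12.3 kcal/mol in electronic energy at B3LYP-D3/TZVP in the gas phase (between the molecules of the two sides, each as the data set optimised it on its own). For the way back it gives a reverse barrier of 64.1 kcal/mol in electronic energy at B3LYP-D3/TZVP in the gas phase (above the product as the data set optimised it on its own).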